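The structures as drawn: `Clc1ccc([N:7]=[N+:2]=[N-:9])cc1.C1COC([C:6]#[N:4])O1>>Clc1ccc(-[n:7]2[n:2][n:9][n:4][c:6]2C2OCCO2)cc1`. In the azide, N7 carries a benzene ring with a chlorine atom at the para position. N2 stands in the middle of the chain with the formal positive charge, and N9, with the formal negative charge, is the end of the chain. In the other molecule, C6 of the cyano group is bonded to a carbon atom that bears two oxygen atoms. Those two oxygen atoms belong to a five-membered ring, and N4 is the end of the cyano group.

On the right of the arrow N7 is joined to C6 and N9 to N4, so the two bonds N7-C6 and N9-N4 form. A new five-membered ring of four nitrogen atoms and one carbon atom closes. The chlorinated benzene ring stays on N7, and the oxygen ring stays on C6.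

As drawn, from left to right, this step is a 1,3-dipolar cycloaddition of an organic azide to a cyano group.

How high is the saddle point on the way to that ring, and how far does its height differ from level to level?

The geometry comes first. The saddle point and the minima on both sides were optimised at B3LYP-D3(BJ)/def2-SVP in the gas phase, and every further level here is a single point on those geometries. Unless something else is named, barriers are counted from the separated molecules and given in electronic energy, in the gas phase, at B3LYP-D3(BJ)/def2-SVP. What does the geometry's own level give? The calculation has a 16.8 kcal/mol barrier in electronic energy above the separated molecules at B3LYP-D3(BJ)/def2-SVP in the gas phase. For the whole step it has a reaction energy of -32.5 kcal/mol in electronic energy between the separate, relaxed molecules of the two sides at B3LYP-D3(BJ)/def2-SVP in the gas phase.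

What stands at the next level, taking the levels by their names? B3LYP/6-31G(d) opens with the name of the geometry's level and carries another basis set. On those geometries the calculation yields a 22.4 kcal/mol barrier in electronic energy above the separated molecules at B3LYP/6-31G(d)//B3LYP-D3(BJ)/def2-SVP in the gas phase. The step as a whole carries a reaction energy of -26.5 kcal/mol in electronic energy between the separate, relaxed molecules of the two sides at B3LYP/6-31G(d)//B3LYP-D3(BJ)/def2-SVP in the gas phase. In electronic energy in the gas phase, the change from B3LYP-D3(BJ)/def2-SVP to B3LYP/6-31G(d)//B3LYP-D3(BJ)/def2-SVP raises the barrier, counted from the separated molecules, by 5.6 kcal/mol.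

What happens when the basis set stays and the name of the functional changes? ωB97X-D/def2-SVP is that case. On the same geometries it comes to a 20.2 kcal/mol barrier in electronic energy above the separated molecules at ωB97X-D/def2-SVP//B3LYP-D3(BJ)/def2-SVP in the gas phase. For the whole step it stands at a reaction energy of -39.0 kcal/mol in electronic energy between the separate, relaxed molecules of the two sides at ωB97X-D/def2-SVP//B3LYP-D3(BJ)/def2-SVP in the gas phase. In electronic energy in the gas phase, the change from B3LYP-D3(BJ)/def2-SVP to ωB97X-D/def2-SVP//B3LYP-D3(BJ)/def2-SVP raises the barrier, counted from the separated molecules, by 3.4 kcal/mol.

Two levels remain, and they share one basis set. What does the first of them give? The computed height is a 22.5 kcal/mol barrier in electronic energy above the separated molecules at ωB97M-V/def2-TZVP//B3LYP-D3(BJ)/def2-SVP in the gas phase. Across the step there is a reaction energy of -33.6 kcal/mol in electronic energy between the separate, relaxed molecules of the two sides at ωB97M-V/def2-TZVP//B3LYP-D3(BJ)/def2-SVP in the gas phase. In electronic energy in the gas phase, the change from B3LYP-D3(BJ)/def2-SVP to ωB97M-V/def2-TZVP//B3LYP-D3(BJ)/def2-SVP raises the barrier, counted from the separated molecules, by 5.7 kcal/mol.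

And the last one, on that same basis set? On those geometries it yields a 25.7 kcal/mol barrier in electronic energy above the separated molecules at M06-2X/def2-TZVP//B3LYP-D3(BJ)/def2-SVP in the gas phase. The whole step carries a reaction energy of -30.1 kcal/mol in electronic energy between the separate, relaxed molecules of the two sides at M06-2X/def2-TZVP//B3LYP-D3(BJ)/def2-SVP in the gas phase. In electronic energy in the gas phase, the change from B3LYP-D3(BJ)/def2-SVP to M06-2X/def2-TZVP//B3LYP-D3(BJ)/def2-SVP raises the barrier, counted from the separated molecules, by 8.9 kcal/mol.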